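`[CH:6]#[N+:5][NH-:4].C[C:3]#[C:8]c1ccoc1`

Five atoms make up the ring in which the bonds change: C6, N5 and N4 on one partner, C3 and C8 on the other. As a synthetic chemist I start from the drawing: `[CH:6]#[N+:5][NH-:4].C[C:3]#[C:8]c1ccoc1>>C[c:3]1[cH:6][n:5][nH:4][c:8]1-c1ccoc1`. As drawn, from left to right, this step is a 1,3-dipolar cycloaddition of a nitrile imine to an alkyne.

Take the two partners one at a time. In `[CH:6]#[N+:5][NH-:4]` the chain runs C6, N5, N4. C6 is a terminal carbon that carries one hydrogen and is tied to N5 by a triple bond. N5 carries the formal plus charge, and N4 carries the formal minus charge and one hydrogen. In `C[C:3]#[C:8]c1ccoc1` the triple bond lies between C3 and C8. C3 carries the methyl group and C8 carries the furan ring, which is untouched in the drawing.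

Two bonds form: C6-C3 and N4-C8. So both ends of the three-atom chain become tied to the two alkyne carbons. The product, `C[c:3]1[cH:6][n:5][nH:4][c:8]1-c1ccoc1`, has a five-membered ring with the methyl group on C3, the furan ring on C8 and the hydrogen still on N4. C6-N5 and C3-C8 are no longer drawn as triple bonds.

For the numbers below, unless something else is named, barriers are counted from the complex of the two partners and given in electronic energy, in the gas phase, at B3LYP-D3(BJ)/def2-SVP. On the bonds, by bond order is meant the Wiberg bond order in the IAO basis, by charge the IAO charge.

Now walk the path from the reactant end. The atom pairs to watch are C6 with C3 and N4 with C8: once 4% of the stretch of the path in which the bonds change lies behind, the electronic energy at B3LYP-D3(BJ)/def2-SVP in the gas phase has come to 12.3 kcal/mol above the complex of the two partners; C6-C3 measures 2.54 Å (bond order 0.09), N4-C8 measures 2.62 Å (0.07).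

What does it cost to get over the top? The calculation finds a barrier that comes to 14.9 kcal/mol above the complex of the two partners, in electronic energy at B3LYP-D3(BJ)/def2-SVP in the gas phase. Beside it stands a barrier that comes to 15.8 kcal/mol above the complex of the two partners, in electronic energy at ωB97M-V/def2-TZVP//B3LYP-D3(BJ)/def2-SVP in the gas phase.

Where on the stretch does the transition state sit? 20% of the stretch of the path in which the bonds change lies before the transition state. How much of the two new bonds is in place there? The two forming bonds have made 16% of their change in bond order at the transition state, on average: by that measure (under 40% early, over 60% late) it is early; where it lies on the way, in per cent of the stretch, is another measure. The path has a single stage.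

Now back to C6-C3 and N4-C8, the two bonds the whole step is about: once 97% of the stretch of the path in which the bonds change lies behind, the electronic energy at B3LYP-D3(BJ)/def2-SVP in the gas phase has come to 81.1 kcal/mol below the complex of the two partners; C6-C3 measures 1.44 Å (bond order 1.26), N4-C8 measures 1.47 Å (1.14).

Note that the point at 97% of that stretch is not the path's end: its energy stands 18.7 kcal/mol above the minimum at the product end of the path. The step as a whole comes with a reaction energy that comes to -99.8 kcal/mol between the minima at the two ends of the path, in electronic energy at B3LYP-D3(BJ)/def2-SVP in the gas phase.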